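A: Start with the drawn reactant, `F[C@H:5]([O:1][CH:4]=[CH2:2])[CH:7]=[CH2:9]`. C5 carries the fluorine, a hydrogen, the ether oxygen O1 and the vinyl group made of C7 and C9. On the other side of O1 sits a second vinyl group, made of C4 and C2.

B: And the product?

A: It is `F/[CH:5]=[CH:7]\[CH2:9][CH2:2][CH:4]=[O:1]`. O1 is now the oxygen of an aldehyde at C4, and the fluorine stands on an alkene carbon, still C5. Between the two ends lie the methylene carbons C2 and C9.

B: So, bond by bond?

A: C2-C9 forms and O1-C5 breaks. C4-O1 rises to a double bond, and C5-C7 rises to a double bond. C2-C4 drops to a single bond, and C7-C9 drops to a single bond. The reacting atoms form a ring of six atoms at the transition state, of chair shape.

B: What would one say from the structures alone?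

A: The forecaster reasoned that this shift would pass over a single saddle point with no intermediate. It reasoned that positive character would build up on the carbon losing the oxygen, and that fluorine could support it by lone-pair donation. The forecaster expected the allyl-like spread over C5, C7 and C9 to help as well, so the breaking of O1-C5 should come before the forming of C2-C9. The forecaster thought that neither change would be advanced when the other begins, so the saddle point should be central. For the barrier, the forecaster argued that fluorine would raise it a little by inductive withdrawal, and that lone-pair donation would partly offset this.

B: Then onto the path. Conventions, please.

A: For the energies, unless something else is named, an energy here is an electronic energy at B3LYP-D3(BJ)/def2-SVP in the gas phase, and a barrier is counted from the minimum at the reactant end of the path. For the bonds, bond orders are Wiberg bond orders in the IAO basis.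

B: Where do the two ends of the six-atom chain stand at the start of the stretch?

A: Look at the gap between C2 and C9 and at the ether bond on C5: at 2% of the stretch of the path in which the bonds change the electronic energy at B3LYP-D3(BJ)/def2-SVP in the gas phase is 13.0 kcal/mol above the minimum at the reactant end of the path, with C2-C9 at 2.67 Å (bond order 0.05), O1-C5 at 1.44 Å (0.92).

B: What is the top of the profile?

A: The climb comes out as a barrier of 29.8 kcal/mol in electronic energy above the minimum at the reactant end of the path at B3LYP-D3(BJ)/def2-SVP in the gas phase. On the same geometries, the second level gives a barrier of 35.3 kcal/mol in electronic energy above the minimum at the reactant end of the path at ωB97M-V/def2-TZVP//B3LYP-D3(BJ)/def2-SVP in the gas phase.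

B: And against the blind number?

A: The blind forecast of 28.0 kcal/mol for the barrier in electronic energy above the minimum at the reactant end of the path at B3LYP-D3(BJ)/def2-SVP in the gas phase lies 1.8 kcal/mol under the calculated value and counts as a hit.

B: Where on the stretch does that top lie?

A: In the calculation, the transition state lies at 42% of the stretch of the path in which the bonds change. On its character, the blind forecast that the transition state would be central holds: judged by how far the bond changes have come, the transition state is central.

B: How do the two bonds compare at that point?

A: There, at the transition state, O1-C5 is further along than C2-C9. Now the sequence over the whole path. The blind forecast that O1-C5 would change before C2-C9 along the path stays open: the calculation does not settle it.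

B: Any stop along the way?

A: As to the profile's form, the forecast that the path would run in one stage holds: the path runs in one stage.

B: Then show me the product end, with the same two distances.

A: Look at the new link between the methylene carbons and at how O1 stands to C5: at 99% of the stretch of the path in which the bonds change the electronic energy at B3LYP-D3(BJ)/def2-SVP in the gas phase is 1.6 kcal/mol below the minimum at the reactant end of the path, with C2-C9 at 1.63 Å (bond order 0.92), O1-C5 at 2.41 Å (0.03).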